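`CC(C)(C)C[C:9](C)=[O+:6][BH3-:3]`

H3-C9 is the bond to make and B3-H3 is the bond to break, in this reaction: `CC(C)(C)C[C:9](C)=[O+:6][BH3-:3]>>CC(C)(C)C[C@H:9](C)[O:6][BH2:3]`. As drawn, from left to right, this step is a hydride shift from boron to carbon in the Lewis adduct of a borane and a carbonyl compound.

The reactant is a single molecule, `[BH3-:3][O+:6]=[C:9](C)CC(C)(C)C`, with the boron unit already attached to the oxygen of the ketone. C9 is the carbonyl carbon. It is double-bonded to O6 and carries a methyl group and a methylene group, and that methylene group carries a tert-butyl group. O6 has a formal positive charge and a single bond to B3. B3 has a formal negative charge and holds three hydrogens, of which the one that moves is called H3. The reacting atoms therefore form a chain: H3 on B3, B3 on O6, O6 on C9. H3 and C9 have no bond between them as drawn.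

Going from left to right, B3-H3 breaks and H3-C9 forms. C9-O6 drops to a single bond. B3-O6 is drawn as a single bond on both sides of the arrow. The methyl group, the methylene group, the tert-butyl group and the two unnamed hydrogens on B3 keep their bonds as drawn.

The product is `[BH2:3][O:6][C@@H:9](C)CC(C)(C)C`, in which the ketone has become a secondary alkoxy group on boron. O6 and B3 are drawn neutral in it, and B3 keeps two hydrogens. The new feature is at C9, which now bears the former H3 and is a stereocentre, with one configuration drawn.

B3LYP-D3(BJ)/def2-SVP, gas phase, for energies, geometries and harmonic frequencies alike; in this class one molecule passes through the saddle point, and both barriers count from the reactant at its lowest located minimum. Added here is the change in zero-point energy, the energy that a molecule's vibrations keep even at absolute zero. A correction of -1.1 kcal/mol leads from 17.1 kcal/mol in electronic energy to 16.0 kcal/mol with zero-point energy. 177 reactions counted for the class: a median correction of -0.9 kcal/mol, four in five between -1.2 kcal/mol and -0.7 kcal/mol. Taking 0.9 kcal/mol off the electronic barrier of each of these reactions gave the one with zero-point energy to within 0.3 kcal/mol in at least four cases in five: the margin to keep. Here: 17.1 kcal/mol less 0.9 kcal/mol leaves 16.2 kcal/mol, against 16.0 kcal/mol computed: 0.2 kcal/mol apart, inside the margin.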